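What is the barrier of the step below, and what margin belongs on a further step of its class? The step as drawn is `C=N[NH:2]C.C[CH2:1][CH:6]=O>>C[CH3:1].C=N[N:2](C)[CH:6]=O`, where a methyl group and a second nitrogen sit on N2, a methyl group sits on C1, and a doubly bonded oxygen and a hydrogen sit on C6. The steps classed with this one are steps that start from two molecules, taken from a public data set and computed anew; they share one pattern of bonds with it: a carbon-hydrogen bond forms, a carbon-nitrogen bond forms, a carbon-carbon bond breaks and a hydrogen-nitrogen bond breaks. For the class it counts which bonds change and which of them share an atom, nothing else in the molecules; no member has more than 10 non-hydrogen atoms. The nitrogen compound `C=N[NH:2]C` is a hydrazone of formaldehyde: its second nitrogen is doubly bonded to a methylene carbon, and N2 carries H2 as its third substituent. The carbonyl compound `C[CH2:1][CH:6]=O` is propanal, in which C1 is the methylene carbon of the ethyl group and C6 is the aldehyde carbon. Four bonds change. C1-C6 breaks, between the ethyl group and the aldehyde carbon, and N2-H2 breaks in the other molecule. C1-H2 forms, a new bond from the methylene carbon to the hydrogen that N2 carried, and C6-N2 forms, a new bond from the aldehyde carbon to the nitrogen. At the saddle point C1, H2, N2 and C6 are the four atoms of a ring. The products are ethane, `C[CH3:1]`, in which C1 now bears the former H2, and `C=N[N:2](C)[CH:6]=O`, in which N2 now bears a formyl group. One level throughout, B3LYP-D3(BJ)/def2-SVP, geometries and harmonic frequencies included; 298.15 K, ideal gases at 1 atm each; in this class two molecules meet at the saddle point; each barrier is taken from the separated molecules. To reach a free energy of activation the electronic barrier is corrected for zero-point energy, for thermal enthalpy and, through minus the temperature times its change, for entropy. A correction of +8.9 kcal/mol leads from this step's barrier of 63.3 kcal/mol in electronic energy to 72.2 kcal/mol in free energy. By itself the entropy term is +11.7 kcal/mol: two molecules that moved freely are one unit at the saddle point, and that motion is now vibration. 88 steps counted for the class: a median correction of +9.7 kcal/mol, four in five between +8.3 kcal/mol and +11.2 kcal/mol; this step's correction lies inside that range. Adding 9.7 kcal/mol to the electronic barrier of each of these steps gave the one in free energy to within 1.5 kcal/mol in at least four cases in five: the margin to keep. The rule's answer for this step is 73.0 kcal/mol, the calculated barrier 72.2 kcal/mol; they part by 0.8 kcal/mol: inside the margin.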